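In the reaction `C[C:8](C)=[N+:1](C1CC1)[B-:2](F)(F)[CH2:9][CH:4]=[CH2:5]>>C[C:8](C)([CH2:5][CH:4]=[CH2:9])[N:1](C1CC1)[B:2](F)F`, boron B2 carries two fluorine atoms and the allyl chain of C9, C4 and C5, bonded through its methylene carbon C9, and the neighbouring nitrogen N1 carries a cyclopropyl group and a double bond to C8, which bears two methyl groups. The step drawn here, read from left to right, is a transfer of the allyl group from boron to the imine carbon within the adduct of an allylborane with an imine, over a ring of six, giving an aminoborane. In the reactant `[CH2:5]=[CH:4][CH2:9][B-:2](F)(F)[N+:1](=[C:8](C)C)C1CC1`, N1 bears a formal positive charge and B2 a formal negative charge, and the product `[CH2:9]=[CH:4][CH2:5][C:8](C)(C)[N:1]([B:2](F)F)C1CC1` carries neither. The terminal methylene carbon C5 of the chain is the atom that bonds to the imine carbon: C5-C8 forms and C9-B2 breaks. Within the chain, C5-C4 drops to a single bond and C4-C9 rises to a double bond. N1-C8 drops to a single bond as well. In the product, C8 bears the two methyl groups, N1 and the allyl chain, which is bonded through C5 and has C9 as its terminal methylene carbon. B2 there has three bonds, to N1 and the two fluorine atoms. The barriers told here are electronic energies, all at B3LYP-D3(BJ)/def2-SVP; every barrier is taken from the reactant at its lowest located minimum; a solvent model enters by single points alone, on the geometries optimised in the gas phase. This step's numbers are for its boat transition state, which lies above the chair. For this step the calculation gives a barrier of 16.9 kcal/mol in the gas phase and of 19.0 kcal/mol in a conductor-like polarizable continuum model of toluene: the change of medium shifts the barrier by +2.1 kcal/mol. Taking the 81 counted steps of the class together, the barrier shifts by a median of +1.2 kcal/mol, in eight of ten steps by +0.5 kcal/mol to +1.8 kcal/mol; this step belongs to those counted and lies above that span. For a further step that belongs to this class, the estimate of the barrier in the conductor-like model of toluene is the value in the gas phase plus 1.2 kcal/mol, plus or minus 0.7 kcal/mol, the farthest that the span runs from its median; the margin is on the shift alone, not on how true the continuum model is; with 0.7 kcal/mol of margin on 1.2 kcal/mol, eight cases of ten share the sign of the shift, while its size runs from +0.5 kcal/mol to +1.8 kcal/mol. With this step's own numbers the rule reads 16.9 kcal/mol plus 1.2 kcal/mol, or 18.1 kcal/mol, beside 19.0 kcal/mol computed in the conductor-like model of toluene, and that leaves 0.9 kcal/mol, outside the margin; the barrier in the gas phase, left as it is, lies 2.1 kcal/mol from the value computed in the conductor-like model of toluene.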